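Bonds to make and bonds to give up, read straight off the drawing `CC(=O)[N-:1][N+:3](C)=[CH2:6].C[C:8]#[CH:7]>>CC(=O)[N:1]1[N:3](C)[CH2:6][C:8](C)=[CH:7]1`: C6-C8 and N1-C7 are new, C6-N3 drops to a single bond, and C8-C7 drops from a triple to a double bond. Nothing on the drawing breaks outright, and the nitrogen-nitrogen bond stays in place through the whole change. Two molecules go in and one comes out, with every atom kept. As drawn, from left to right, this step is a 1,3-dipolar cycloaddition of an azomethine imine to an alkyne.

What I check on a drawing like this is what hangs on each reacting atom. The azomethine imine is `[CH2:6]=[N+:3](C)[N-:1]C(C)=O`, and its working part is a chain of three atoms: N1, N3 and C6. N1 carries the formal negative charge and the acetyl group, whose carbonyl carbon sits directly on it. N3, in the middle, carries the formal positive charge and a methyl group. C6 is a bare methylene end, with two hydrogens and its double bond to N3. The alkyne is propyne, `[CH:7]#[C:8]C`. C8 is the inner alkyne carbon and carries a methyl group; C7 is the terminal carbon and carries a hydrogen.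

The two ends of the chain land on the two alkyne carbons. As drawn, the methylene end C6 joins the methyl-bearing C8, and the acetyl-bearing N1 joins the hydrogen-bearing C7. The product is `CC(=O)[N:1]1[CH:7]=[C:8](C)[CH2:6][N:3]1C`, which contains a five-membered ring with two adjacent nitrogens. Going round it, the sequence is N1, N3, C6, C8, C7 and back to N1. The formal charges on N1 and N3 are gone, and the product is drawn neutral. N1 keeps its acetyl group and N3 its methyl group. C6 is now a ring methylene between N3 and C8. C8 keeps its methyl group, C7 keeps its hydrogen, and C8-C7 is the double bond of the ring. The calculation followed the path from the saddle point down to both ends.

Energies are electronic, at B3LYP-D3(BJ)/def2-SVP in the gas phase, counted from the complex of the two partners; how far a bond has come means the share made of its change in Wiberg bond order between the path's two ends. The barrier comes to 15.1 kcal/mol, the reaction energy to -54.5 kcal/mol. The saddle point has C6-C8 at 2.18 Å (bond order 0.34) and N1-C7 at 2.36 Å (bond order 0.23). At the saddle point the two forming bonds have come 27% of their way on the mean; its class, 57 steps computed alike, has a median of 24%, with eight of ten from 23% to 26%: this step lies at the upper edge of that span, within a point of its end. Up to a reaction energy of -58.7 kcal/mol, their median, these steps make up the more downhill half, with saddle points at a median of 24%; the other half at 25%: within a point of each other: in this class the two halves do not part; this step is of the less downhill half. Beside two other classes computed alike, from the most downhill on, each with its median reaction energy and the median of how far the bonds have come at its saddle points: this step's class, 57 steps: -58.7 kcal/mol, 24%; a loss of carbon dioxide from a beta-lactone ([2+2] cycloreversion to an alkene), 142 steps: -14.7 kcal/mol, 59%; a retro-Diels-Alder loss of an alkyne from a 7-oxanorbornadiene to a furan, 90 steps: +11.2 kcal/mol, 60%. On a next step of this step's class allow for 2 points to either side of the class's median: eight of ten or more of its steps lie within that.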